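`C[C:9](=O)[N+:5]1=[C-:1]C1`

C1-C9 has to be made and C9-N5 has to be broken in `C[C:9](=O)[N+:5]1=[C-:1]C1>>C[C:9](=O)[C:1]1=[N:5]C1`. A carbon-carbon bond forms and a carbon-nitrogen bond breaks: this step and the other members of its class, steps that start from one molecule, taken from a public data set and computed anew, share this pattern of bonds. The class takes in which changing bonds share an atom and leaves out all else in a structure; in size the members go up to 10 non-hydrogen atoms. The reactant is a three-membered ring of N5, C1 and one methylene carbon, with both ring bonds to that methylene carbon drawn single. C1-N5 is drawn as a double bond within this ring, and its two atoms carry opposite formal charges: plus on N5, minus on C1. C1 bears no hydrogen and no substituent; all its bonds are ring bonds. N5 carries, besides its ring bonds, the acetyl group, attached through the carbonyl carbon C9. C9 in turn holds the carbonyl oxygen and a methyl group. The step shifts C9 from N5 to C1, the neighbouring ring atom. At the saddle point the reacting atoms C1, N5 and C9 make up a ring of three atoms. What is new in the product is the C1-C9 bond: the formal charges of the reactant are gone, the acetyl group stands on C1, and N5 is a neutral ring nitrogen bonded to C1 and the methylene carbon alone. The geometries come from B3LYP-D3(BJ)/def2-SVP; the barriers, electronic energies in the gas phase, count from the minimum at the reactant end of the path. This step's barrier is 24.7 kcal/mol at M06-2X/def2-TZVP and 25.0 kcal/mol at ωB97M-V/def2-TZVP: it moves by +0.3 kcal/mol. Over 155 steps of the class, computed alike, that change has a median of -0.4 kcal/mol; its middle eight tenths run from -1.3 kcal/mol to +1.2 kcal/mol: this step lies inside that span. In the median the class hardly moves, by -0.4 kcal/mol: what matters is the allowance; what carries over to a next step computed alike is the barrier at M06-2X/def2-TZVP plus the class's median, with an allowance of 1.6 kcal/mol, as an estimate of the barrier at ωB97M-V/def2-TZVP: of the steps counted, eight of ten or more bear that out. With nothing added this step's barriers at M06-2X/def2-TZVP and at ωB97M-V/def2-TZVP lie 0.3 kcal/mol apart; once the median is added the distance is 0.7 kcal/mol (the sum: 24.3 kcal/mol): within the allowance; for this one step adding the median widens the miss. This step is itself among the 155 steps counted.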